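What happens between these two molecules, and how high is the barrier between them?

Here is the step as drawn: `C/[N+:2]([CH2-:4])=[CH:9]/[C:7](C)=O.CO[C:8](C)=[CH2:5]>>CO[C@:8]1(C)[C@@H:9]([C:7](C)=O)[N:2](C)[CH2:4][CH2:5]1`.

The step drawn here, read from left to right, is a 1,3-dipolar cycloaddition of an azomethine ylide to an alkene.

Start with the groups on and next to the reacting atoms. The ylide is a chain of three atoms: C4, N2 and C9. C4 is a methylene end that bears the formal negative charge. N2, the middle atom, bears the formal positive charge and a methyl group, and a double bond joins it to C9. C9 carries one hydrogen and an acetyl group, whose carbonyl carbon is C7. In the alkene, a double bond joins C8 to C5. C5 is a terminal methylene carbon, and C8 bears a methoxy group and a methyl group.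

Two bonds form, C9-C8 and C4-C5, and C8-C5 drops to a single bond. The product has a new five-membered ring made of C8, C9, N2, C4 and C5, and it carries no formal charges. N2 is now a neutral ring nitrogen with three single bonds. C8 and C9 are ring stereocentres as drawn, C8 with its methoxy and methyl groups and C9 with its hydrogen and acetyl group.

The class here is one where two molecules meet at the saddle point; the barriers stand above the separated molecules, and B3LYP-D3(BJ)/def2-SVP supplied energies, geometries and harmonic frequencies, for ideal gases at 298.15 K, 1 atm each. The Gibbs free energy of activation is the electronic barrier plus the changes in zero-point energy and thermal enthalpy, plus the entropy term, which is minus the temperature times the change in entropy. A barrier of 17.5 kcal/mol in free energy stands beside this step's electronic barrier of 2.8 kcal/mol: the correction is +14.7 kcal/mol. Two molecules become one unit at the saddle point, so free motion turns into vibration: the entropy term alone comes to +13.8 kcal/mol. Among 170 steps of this class the correction runs from +13.3 kcal/mol to +15.2 kcal/mol in four cases of five, with +14.3 kcal/mol as its median; the step told here lies inside that range. With 14.3 kcal/mol added, the electronic barrier met the barrier in free energy within 1.0 kcal/mol in at least four of five counted steps; the same serves for a further step of the class. The rule's answer for this step is 17.1 kcal/mol, the calculated barrier 17.5 kcal/mol; they part by 0.4 kcal/mol: inside the margin.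

How often such an estimate holds was counted on some computed cases of the class; for further cases it may hold less often.

B3LYP-D3(BJ)/def2-SVP puts this step's electronic barrier too low: on the same geometries ωB97M-V/def2-TZVP gives 10.0 kcal/mol.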